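Start with what sits on the atoms that react, here in this reaction: `[OH+]=C([CH:6]=[CH2:8])/[CH:7]=[CH:2]/[Br:9]>>OC1=[CH:7][C@@H:2]([Br:9])[CH2:8][CH+:6]1`. You have a chain of five carbons, and its middle carbon carries the oxygen. That oxygen is double-bonded to the middle carbon, bears one hydrogen and carries the formal positive charge. What lies on each side of the middle carbon? On one side there is a plain vinyl group: C6 stands next to the middle carbon with one hydrogen, and C8 is the terminal methylene end. On the other side there is a bromovinyl arm: C7 stands next to the middle carbon, and C2 at the outer end carries one hydrogen and Br9. As drawn, the bromine lies trans to the middle carbon across the double bond.

Now read the product against that. Where have the outer ends of the chain gone? C8 and C2 are joined in the product, so a ring closes, and C8-C2 forms. The ring of the product has five atoms, all of them carbons of the old chain. What becomes of the two double bonds of the chain? C8-C6 drops to a single bond, and C7-C2 drops to a single bond. C8 is now a ring methylene, and C2 is a ring carbon that holds one hydrogen and Br9, drawn with one definite configuration. And where is the positive charge drawn? The oxygen is now a neutral hydroxyl group on a single bond, and the formal positive charge stands on C6. The hydroxyl-bearing carbon now holds a double bond whose other end is C7. One bond forms in this step, and none breaks as drawn. How high a barrier stands between these two structures?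

No structure was relaxed in a solvent: each number there rests on single points at the gas-phase geometries and is set against the gas phase; energies are electronic, at B3LYP-D3(BJ)/def2-SVP, the barrier counted from the minimum at the reactant end of the path; 0.5 kcal/mol or less counts as about the same. The calculation gives the ring closure a barrier of 21.4 kcal/mol in the gas phase. In acetonitrile the conductor-like model lowers the barrier by 2.1 kcal/mol and SMD lowers it by 3.5 kcal/mol. In toluene the conductor-like model lowers the barrier by 1.3 kcal/mol and SMD lowers it by 2.3 kcal/mol. Acetonitrile leaves the barrier 0.8 kcal/mol below where toluene leaves it, both in the conductor-like model. By charge is meant the IAO charge. The labelled atoms are C6 and C8 of the vinyl group, C7 and C2 of the bromovinyl arm, and the bromine Br9 on C2; at them C8-C2 forms, C8-C6 drops to a single bond, and C7-C2 drops to a single bond. At the transition state the labelled atoms bear 0.22 e less charge, signs aside, than at the reactant end of the path. In every 100 steps computed alike whose labelled atoms bear over 0.10 e less charge, signs aside, at the transition state, acetonitrile in the conductor-like model lowers the barrier in 31, raises it in 32 and leaves it about the same in 37: this step belongs to the 31 with the lower barrier; in SMD acetonitrile lowers this step's barrier.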